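`CC[C:9]#[N+:2][CH2-:5].C[Se][CH:4]=[CH2:6]>>CC[C:9]1=[N:2][CH2:5][C@H:4]([Se]C)[CH2:6]1`

`CC[C:9]#[N+:2][CH2-:5].C1CC1[CH:4]=[CH2:6]>>CC[C:9]1=[N:2][CH2:5][C@@H:4](C2CC2)[CH2:6]1`

Taken from left to right as drawn, each of the two reactions is a 1,3-dipolar cycloaddition of a nitrile ylide to an alkene.

The single change between the two structures is the group on C4: a methylseleno group in the methylseleno member, a cyclopropyl group in the cyclopropyl member. In the methylseleno member selenium is the atom bonded to C4; in the cyclopropyl member it is a carbon of the three-membered ring. On the left-hand side of each reaction stand two molecules: the nitrile ylide, with an ethyl group on C9, a formal positive charge on N2 and a formal negative charge on C5, and an alkene whose double bond joins C4 to C6. On the right-hand side stands one molecule, a five-membered ring of C9, N2, C5, C4 and C6 that carries no formal charge. The right-hand side has two bonds that the left-hand side lacks: C9-C6 forms, and C5-C4 forms. No bond is lost outright. C6-C4 drops to a single bond, and the carbon-nitrogen triple bond of the ylide stands as a double bond in the ring. C4 is itself an atom whose bonds change, and the changed group sits on it: on an alkene carbon on the left-hand side, on a ring carbon bonded to C5 and C6 on the right-hand side.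

The four numbers rest on the structures optimised in the gas phase; the four reaction energies are electronic energies, computed at B3LYP-D3(BJ)/def2-SVP; right-hand side less left-hand side, taken between the separate, relaxed molecules of the two sides: that is either member's reaction energy; lower means further towards the negative; at 1.0 kcal/mol or less apart, two reaction energies are too close to call. In the gas phase the methylseleno member shows a reaction energy of -72.5 kcal/mol, the cyclopropyl member one of -71.1 kcal/mol; the difference comes to 1.4 kcal/mol, and the lower value belongs to the methylseleno member. For the reaction energy in a conductor-like polarizable continuum model of toluene the calculation returns -72.3 kcal/mol for the methylseleno member and -70.6 kcal/mol for the cyclopropyl member; the methylseleno member's reaction energy is the lower of the two, by 1.7 kcal/mol. The difference, the cyclopropyl member's reaction energy less the methylseleno member's, is what a formal exchange would cost or give: the cyclopropyl member's reaction forwards together with the methylseleno member's backwards. As the medium changes, the methylseleno member's reaction energy shifts by +0.2 kcal/mol, the cyclopropyl member's by +0.5 kcal/mol: the difference goes from +1.4 kcal/mol to +1.7 kcal/mol, a change of 0.3 kcal/mol. For 328 counted pairs from 315 reactions of the class, this change of medium shifts a reaction energy by 0.3 kcal/mol and the difference within a pair by 0.2 kcal/mol, median sizes; in eight pairs out of ten the difference changes by at most 0.3 kcal/mol; of 225 pairs with a lower member in the gas phase, that member is still the lower in the conductor-like model of toluene in 220, the other one in none, and the call is too close in 5; this pair was itself counted for the class. Given a further pair from this class, the difference in the gas phase is kept as the estimate in the conductor-like model of toluene, with 0.3 kcal/mol either way covering eight cases out of ten; the lower member stays the lower in 220 of 225 pairs that can be ranked; for a single reaction energy the median shift is 0.3 kcal/mol: above a difference's 0.2 kcal/mol, yet under twice that; what is measured is the change of medium, not the error of the continuum model. For this pair the rule is off by 0.3 kcal/mol, a miss within the 0.3 kcal/mol that covers eight pairs in ten; and the methylseleno member keeps the lower reaction energy from the gas phase to the conductor-like model of toluene.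

How often such an estimate holds was counted on some computed cases of the class; for further cases it may hold less often.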